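`CC(=O)[N-:2]/[N+:7](C)=[N:4]/C(F)F.FC(F)(F)[C:3]#[CH:8]>>CC(=O)[N:2]1[N:7](C)[N:4](C(F)F)[C:3](C(F)(F)F)=[CH:8]1`

`CC(=O)[N-:2]/[N+:7](C)=[N:4]/C(F)F.Br[C:3]#[CH:8]>>CC(=O)[N:2]1[N:7](C)[N:4](C(F)F)[C:3](Br)=[CH:8]1`

Each of the two reactions drawn here, read from left to right, is a 1,3-dipolar cycloaddition of an azimine to an alkyne.

The azimine is common to the trifluoromethyl member and the bromo member, and so are the bonds that the drawing asks for. It is an open chain of three nitrogen atoms. The terminal atom N2 carries an acetyl group and the formal negative charge; the central atom N7 carries a methyl group and the formal positive charge; the other terminal atom, N4, carries a difluoromethyl group and is drawn with a double bond to N7. The partner in each reaction is a terminal alkyne, with a hydrogen atom on C8 and the varied group on C3. In both reactions two bonds form, N4-C3 and N2-C8, and no bond is drawn as breaking outright. N4-N7 drops to a single bond, and the triple bond C3-C8 becomes a double bond. The one group that differs stands on C3: a trifluoromethyl group in the trifluoromethyl member, a bromine atom in the bromo member. It is thus bonded directly to a reacting atom, one that acquires the new bond N4-C3. Each product is a neutral ring of five atoms, running N2, N7, N4, C3, C8, with three nitrogen atoms in a row and the ring's one double bond between C3 and C8.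

One set of geometries, from B3LYP-D3(BJ)/def2-SVP, serves both kinds of energy, and the harmonic frequencies come from there too; gaps of 1.0 kcal/mol or less are left uncalled; the barriers are given at B3LYP-D3(BJ)/def2-SVP, in the gas phase, all of them; for either member a barrier is the height above the separated molecules; for the free energies every molecule counts as an ideal gas at 1 atm and 298.15 K; two freely moving molecules have become one body at the saddle point, which trades translation and rotation for vibration, and the free energy counts this trade where the electronic energy does not.

For the trifluoromethyl member the barrier in electronic energy is 3.8 kcal/mol, for the bromo member it is 7.5 kcal/mol: the trifluoromethyl member has the lower barrier, by 3.7 kcal/mol.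

The trifluoromethyl member's barrier stands at 17.6 kcal/mol and the bromo member's at 20.2 kcal/mol in free energy: the trifluoromethyl member has the lower barrier, by 2.6 kcal/mol.

The trifluoromethyl member's barrier moves by +13.8 kcal/mol from electronic energy to free energy, the bromo member's by +12.7 kcal/mol; the gap between the two, counted as the bromo member's barrier less the trifluoromethyl member's, changes from +3.7 kcal/mol to +2.6 kcal/mol, by 1.1 kcal/mol.

For the 532 pairs counted in this class, which 359 reactions make up, the median size of a barrier's move is 13.1 kcal/mol, that of a gap's move 0.5 kcal/mol; 1.0 kcal/mol or less is the move of eight gaps in ten; among the 355 pairs with a called gap in electronic energy the order is the same in free energy for 315, the other way round for 1 and too close to call for 39; the count takes in this pair too.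

As for a further pair of this class, take the gap in electronic energy as the estimate of the gap in free energy, usually to within 1.0 kcal/mol; a single barrier is another matter: its median move, 13.1 kcal/mol, is at least twice the gap's, 0.5 kcal/mol; none of these numbers says how accurate the harmonic treatment is.

With 1.1 kcal/mol, the move of this pair's gap lies beyond the allowance of 1.0 kcal/mol; the pair's order holds: the trifluoromethyl member has the lower barrier in electronic energy and in free energy.

How often such an estimate holds was counted on some computed cases of the class; for further cases it may hold less often.

The electronic barriers are better taken from ωB97M-V/def2-TZVP, which on the same geometries gives 10.8 kcal/mol for the trifluoromethyl member and 14.0 kcal/mol for the bromo member.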